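The drawing `O=C[C:9]([CH:6]=[C:10]=[O:5])=[O:8].FC(F)(F)[CH:4]=[O:7]>>O=C[C:9]1=[CH:6][C:10](=[O:5])[O:7][C@H:4](C(F)(F)F)[O:8]1` puts O5 and C6 on the ketene carbon C10. Next to C6 stands C9, which carries O8 and a formyl group. In the other molecule C4 bears the trifluoromethyl group and O7.

What changes between the two sides? Two bonds form, O8-C4 and C10-O7. C9-C6 rises to a double bond. O8-C9 drops to a single bond, C6-C10 drops to a single bond and C4-O7 drops to a single bond. The product carries a six-membered ring.

As drawn, from left to right, this step is a [4+2] cycloaddition of an alpha-oxoketene with a carbonyl compound to a 1,3-dioxin-4-one.

What would one foresee for the climb? The forecaster reasoned that O7 would attack the ketene carbon C10 and that O8 would attack C4. The trifluoromethyl group should make C4 unusually electrophilic. The forecaster thought the oxygen lone pairs could reach the ketene carbon with hardly any distortion. The forecaster concluded that the ring closure should be facile.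

And the energy of the whole step? The forecaster reasoned that the new sigma bonds to oxygen would pay for the lost cumulated carbon-carbon double bond and the lost carbon-oxygen double bond. The forecaster thought the trifluoromethyl group would stabilize the acetal-like carbon C4. The lost conjugation of the ketene should count against the product. The forecaster expected the product to lie clearly below the separated molecules.

How high is the saddle point? Energies are given in electronic energy at ωB97M-V/def2-TZVP//B3LYP-D3(BJ)/def2-SVP in the gas phase, unless something else is named, and a barrier is counted from the separated molecules. The calculation arrives at a barrier in electronic energy above the separated molecules at ωB97M-V/def2-TZVP//B3LYP-D3(BJ)/def2-SVP in the gas phase that comes to 4.1 kcal/mol. The blind forecast of 9.0 kcal/mol for the barrier in electronic energy above the separated molecules at ωB97M-V/def2-TZVP//B3LYP-D3(BJ)/def2-SVP in the gas phase was 4.9 kcal/mol too high.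

What happens to that figure as the kind of energy changes? Zero-point energy comes in with a barrier in electronic energy with zero-point energy above the separated molecules at ωB97M-V/def2-TZVP//B3LYP-D3(BJ)/def2-SVP in the gas phase that comes to 5.8 kcal/mol. Enthalpy comes next, with a barrier in enthalpy above the separated molecules at ωB97M-V/def2-TZVP//B3LYP-D3(BJ)/def2-SVP in the gas phase that comes to 5.3 kcal/mol.

The free energy of activation is the free-energy difference between the saddle point and the starting state, the quantity that enters the rate constant. Its first value is a barrier in free energy (harmonic, 1 atm) above the separated molecules at ωB97M-V/def2-TZVP//B3LYP-D3(BJ)/def2-SVP in the gas phase that comes to 18.6 kcal/mol. Grimme's handling of the low modes leads to a barrier in free energy (low modes after Grimme, 1 atm) above the separated molecules at ωB97M-V/def2-TZVP//B3LYP-D3(BJ)/def2-SVP in the gas phase that comes to 19.5 kcal/mol. A change of standard state leads to a barrier in free energy (harmonic, 1 M) above the separated molecules at ωB97M-V/def2-TZVP//B3LYP-D3(BJ)/def2-SVP in the gas phase that comes to 16.7 kcal/mol. With both changes in place the calculation has a barrier in free energy (low modes after Grimme, 1 M) above the separated molecules at ωB97M-V/def2-TZVP//B3LYP-D3(BJ)/def2-SVP in the gas phase that comes to 17.6 kcal/mol.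

From where is the climb counted? Up to here the zero was the separated molecules. The two partners also form a complex at the reactant end of the path, and from that minimum there is a barrier in electronic energy above the complex of the two partners at ωB97M-V/def2-TZVP//B3LYP-D3(BJ)/def2-SVP in the gas phase that comes to 8.9 kcal/mol. The free-energy counterpart from the complex is a barrier in free energy (harmonic, 1 M) above the complex of the two partners at ωB97M-V/def2-TZVP//B3LYP-D3(BJ)/def2-SVP in the gas phase that comes to 11.9 kcal/mol.

Where does the step lead?

The path ends with a reaction energy in electronic energy between the minima at the two ends of the path at ωB97M-V/def2-TZVP//B3LYP-D3(BJ)/def2-SVP in the gas phase that comes to -25.3 kcal/mol.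

The geometry level alone has a reaction energy in electronic energy between the minima at the two ends of the path at B3LYP-D3(BJ)/def2-SVP in the gas phase that comes to -24.5 kcal/mol.

The two sides show a reaction energy in electronic energy between the separate, relaxed molecules of the two sides at ωB97M-V/def2-TZVP//B3LYP-D3(BJ)/def2-SVP in the gas phase that comes to -29.2 kcal/mol.

The blind forecast of -24.0 kcal/mol for the reaction energy in electronic energy between the separate, relaxed molecules of the two sides at ωB97M-V/def2-TZVP//B3LYP-D3(BJ)/def2-SVP in the gas phase was 5.2 kcal/mol too high.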